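How far apart do the barriers of this step lie at two levels of theory, and what should I allow for on a next step of its class?

Take the groups at the reacting atoms from the drawing, reactant on the left and product on the right: `C1COC([N+:1]([CH-:7][CH:3]=[CH2:9])=[CH2:2])O1>>C1COC([N:1]2[CH:7]=[CH:3][CH2:9][CH2:2]2)O1`. The step drawn here, read from left to right, is a 1,5-electrocyclisation of a C-vinyl azomethine ylide.

Go through the reactant atom by atom. N1 bears the formal positive charge and has three neighbours. One is C2, a methylene end joined to N1 by a double bond, with nothing on it beyond its two hydrogens. Another is C7, a carbon with one hydrogen and the formal negative charge. The remaining neighbour is a saturated five-membered ring with two oxygen atoms, attached to N1 through the carbon that lies between those oxygens; this ring stays on N1 in the product. C7 carries the vinyl group, whose inner carbon C3 has one hydrogen and whose outer carbon C9 is a second methylene end. The chain C2, N1, C7, C3, C9 therefore has five atoms, and both of its ends are methylene carbons.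

Those two ends are the atoms that join: C2-C9 forms. In the same step, C3-C9 drops to a single bond, C7-C3 rises to a double bond, and N1-C2 drops to a single bond. What is new in the product is a five-membered ring containing one nitrogen, with its carbon-carbon double bond between C7 and C3, and a neutral N1 in place of the two formal charges.

Barriers from the reactant at its lowest located minimum, in electronic energy, in the gas phase, on geometries optimised at B3LYP-D3(BJ)/def2-SVP. At B3LYP/def2-SVP this step's barrier is 10.7 kcal/mol, at B3LYP-D3(BJ)/def2-SVP 10.3 kcal/mol: a move by -0.4 kcal/mol. Its class, 93 steps computed alike, has a median of -0.5 kcal/mol for that change, with eight of ten from -1.0 kcal/mol to +0.1 kcal/mol: this step lies inside that span. Between B3LYP/def2-SVP and B3LYP-D3(BJ)/def2-SVP the class's median move is small, -0.5 kcal/mol: on a next step of this class computed alike it is the allowance that counts: 0.6 kcal/mol around the barrier at B3LYP/def2-SVP with the median added, as in eight of ten or more of these steps. For this step the sum is 10.2 kcal/mol and the barrier at B3LYP-D3(BJ)/def2-SVP 10.3 kcal/mol: 0.1 kcal/mol apart, within the allowance; without the median added the miss is 0.4 kcal/mol; this step is itself among the 93 steps counted.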